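Look at the two structures and ask what a forecaster who sees nothing else would think first. The forecaster thought of a cycloaddition in which a four-carbon diene adds across the alkene of an unsaturated aldehyde. The forecaster reasoned that the alkene's outer carbon should be its most electrophilic site. It reasoned that the unsubstituted end of the diene should be the most willing to bond. One new bond was therefore expected to be tight at the saddle point. The other new bond would join the carbon that carries the trifluoromethyl group to the carbon that carries the aldehyde group. The forecaster argued that the trifluoromethyl group should pull electron density away from its carbon, and that this bond should therefore stay stretched. On the barrier, the forecaster reasoned that the trifluoromethyl group should weaken the diene's ability to donate. It also assumed that the cost of turning the diene into its reactive shape would count against the reaction, so the climb was expected to exceed that of a plain diene with the same aldehyde. Averaged over the two new bonds, the forecaster judged that bonding would stand midway, and that the transition state should be central.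

Now read the drawing yourself. Partner A is `[CH2:9]=[CH:8]/[CH:2]=[CH:5]/C(F)(F)F`, which bears C2, C5, C8 and C9, and partner B is `[CH2:6]=[CH:3]C=O`, which bears C3 and C6. The whole change is `FC(F)(F)/[CH:5]=[CH:2]/[CH:8]=[CH2:9].O=C[CH:3]=[CH2:6]>>O=C[C@@H:3]1[C@H:5](C(F)(F)F)[CH:2]=[CH:8][CH2:9][CH2:6]1`. C9-C6 forms and C5-C3 forms, and so a six-membered carbocycle closes. C9-C8, C2-C5 and C6-C3 each drop to a single bond, while C8-C2 rises to a double bond. At the saddle point the reacting atoms form a ring of six atoms, in the endo arrangement, with the aldehyde's carbonyl group s-cis to the reacting C6-C3 double bond.

How close have the two pairs of carbons come? The optimised structure has a C9-C6 distance of 2.07 Å at the transition state. The forecast of 2.10 Å for C9-C6 is 0.03 Å longer than the calculated value and counts as a hit. Between the two carbons that carry the substituents you find a C5-C3 distance of 2.52 Å. On that second contact, the forecast of 2.42 Å for C5-C3 is 0.10 Å shorter than the calculated value and counts as a hit.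

Lengths are one measure; you also want to know how much bonding there is. A word on terms: by bond order is meant the Wiberg bond order in the IAO basis, by charge the IAO charge, at B3LYP-D3(BJ)/def2-SVP. In the calculation the bond order of C5-C3 at the transition state, 0.22, is smaller than that of C9-C6, 0.46. Set against the product, C9-C6 has covered 44% of the way to its product bond order at the transition state, and C5-C3 has covered 22% of the way to its product bond order. The old double bonds of partner A show a C9-C8 bond order of 1.45 and a C2-C5 bond order of 1.54. Between them, the bond that will be the ring's alkene has a C8-C2 bond order of 1.35. What does that give for the pair of new bonds? You can read it here: on average the two forming bonds stand at 33% of their change in bond order. As for where the saddle point lies on the path, the blind forecast that the transition state would be central does not hold: this is an early transition state.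

That leaves the height of the climb. The convention comes once: barriers are counted from the separated molecules; unless something else is named they are given in electronic energy, in the gas phase, at ωB97M-V/def2-TZVP//B3LYP-D3(BJ)/def2-SVP. Where does the energy go? The decomposition says that the 18.3 kcal/mol of electronic energy to distort partner A, the 10.1 kcal/mol of electronic energy to distort partner B and the electronic interaction energy of -19.9 kcal/mol between them add up to the barrier of 8.5 kcal/mol in electronic energy above the separated molecules at B3LYP-D3(BJ)/def2-SVP in the gas phase. And the number you came for? The computed result is a barrier in electronic energy above the separated molecules at ωB97M-V/def2-TZVP//B3LYP-D3(BJ)/def2-SVP in the gas phase that comes to 16.3 kcal/mol. Against this number, the blind forecast of 23.0 kcal/mol for the barrier in electronic energy above the separated molecules at ωB97M-V/def2-TZVP//B3LYP-D3(BJ)/def2-SVP in the gas phase lies 6.7 kcal/mol over the calculated value.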